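Let us start where the forecaster starts, with nothing but the drawn structures on the board. On seeing `C[CH2:2][CH:8]([OH:3])NC(C)[C:9](=[O:1])O` go to `C[CH2:2][C:9](O)([OH:1])C(C)N[CH:8]=[O:3]`, the forecaster pictured a group transfer inside one ring. The forecaster reasoned that a saturated carbon should be a poor migrating group. It reasoned that such a carbon has no lone pair to support a bridging position, and that it would have to be partly bonded to two centres at once at great cost. The nitrogen next to C8 was expected to help by pushing its lone pair toward the developing carbonyl group, and the forecaster thought that this help would only partly offset the cost. From there the forecaster guessed a barrier of the kind it associated with alkyl shifts through rings of this size. The forecaster also judged that the step should come out close to thermoneutral. The forecaster concluded that the transition state should be central, and that both partial carbon-carbon bonds should be stretched to similar lengths.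

Now we write the bookkeeping on the board ourselves. The labelled reaction is `CC(N[CH:8]([OH:3])[CH2:2]C)[C:9](O)=[O:1]>>CC(N[CH:8]=[O:3])[C:9](O)([OH:1])[CH2:2]C`. The ethyl carbon C2 sits on the hemiaminal carbon C8, which also carries the hydroxyl group made of O3 and H3. Across the nitrogen and one further carbon lies the acid carbon C9 with its carbonyl oxygen O1. C8-C2 breaks and C2-C9 forms. O3-H3 breaks and O1-H3 forms. C8-O3 rises to a double bond, and C9-O1 drops to a single bond. At the saddle point the reacting atoms close a ring of six atoms: O3, C8, C2, C9, O1 and H3.

What does the geometry look like there? We take the incoming carbon contact to begin with. In the product this bond has a C2-C9 distance of 1.54 Å at the product end of the path, and the optimised saddle point shows a C2-C9 distance of 2.10 Å at the transition state. On this length, the forecast of 2.15 Å for C2-C9 came out 0.05 Å too long, which counts as a hit. Then the departing side. We begin from a C8-C2 distance of 1.53 Å at the reactant end of the path, and the calculation finds a C8-C2 distance of 2.32 Å at the transition state. The forecast of 2.12 Å for C8-C2 came out 0.20 Å too short. The hydrogen sits between its two oxygens with an O3-H3 distance of 1.11 Å and an O1-H3 distance of 1.37 Å.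

How far have the bonds come in terms of electrons? A word on definitions: charges are IAO charges and bond orders are Wiberg bond orders in the IAO basis, at B3LYP-D3(BJ)/def2-SVP. For the two carbon-carbon bonds we read that C8-C2 stands at 66% of its change in bond order at the transition state, and that C2-C9 stands at 44% of its change in bond order. For the hydrogen, O3-H3 stands at 32% of its change in bond order, while O1-H3 stands at 30% of its change in bond order. We also note that along the path O3-H3 and O1-H3 change together, and that the path runs in one stage. Over the whole ring, the four forming and breaking bonds have made 43% of their change in bond order on average at the transition state. As to where the saddle point lies along the way, the blind forecast that the transition state would be central holds: the transition state is central.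

The migrating carbon itself deserves a glance. It carries -0.25 e on C2 at the reactant end of the path and -0.38 e on C2 at the transition state.

That leaves the energies, and we fix the convention: barriers are counted from the minimum at the reactant end of the path; unless something else is named they are given in electronic energy, in the gas phase, at ωB97M-V/def2-TZVP//B3LYP-D3(BJ)/def2-SVP. The two ends of the path are connected by a reaction energy in electronic energy between the minima at the two ends of the path at ωB97M-V/def2-TZVP//B3LYP-D3(BJ)/def2-SVP in the gas phase that comes to 1.0 kcal/mol. How high is the climb between them? The saddle point stands for a 76.8 kcal/mol barrier in electronic energy above the minimum at the reactant end of the path at ωB97M-V/def2-TZVP//B3LYP-D3(BJ)/def2-SVP in the gas phase. Set against that number, the blind forecast of 62.0 kcal/mol for the barrier in electronic energy above the minimum at the reactant end of the path at ωB97M-V/def2-TZVP//B3LYP-D3(BJ)/def2-SVP in the gas phase came out 14.8 kcal/mol too low.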